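`COC(=O)C[CH-:4][S@@+:7](C)[C:3](C)(C)[CH3:8]>>COC(=O)C[CH2:4][S:7]C.C[C:3](C)=[CH2:8]`

`COC[CH-:4][S@+:7](C)[C:3](C)(C)[CH3:8]>>COC[CH2:4][S:7]C.C[C:3](C)=[CH2:8]`

Taken from left to right as drawn, each of the two reactions is an alpha',beta elimination of a free sulfonium ylide over five centres, the ylide carbon taking the beta hydrogen, giving an alkene and a sulfide.

Note to self: both reactions share their reacting atoms, C3, C4, S7, C8 and H8, and both give the same alkene. On the left-hand side of each stands one molecule, a sulfonium ylide. S7 has the formal positive charge and is bonded to C3 of a tert-butyl group, and C4, bonded to S7, has the formal negative charge. On the right-hand side of each stand two neutral molecules: a sulfide containing C4, S7 and H8, and the alkene containing C3 and C8. Bond changes, told once for both: the right-hand side has the new C4-H8 bond, C8-H8 and C3-S7 are gone, and C3-C8 rises to a double bond. The one group that is changed sits directly on C4, an atom whose bonds change, and it stays on C4 on both sides, ending up in the sulfide. In the (methoxycarbonyl)methyl member this group is a methylene carrying an ester group. In the methoxymethyl member it is a methylene carrying a methoxy group.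

Right-hand side less left-hand side, taken between the separate, relaxed molecules of the two sides: that is either member's reaction energy; the reaction energies compared come from the single level B3LYP-D3(BJ)/def2-SVP, for the gas phase; reaction energies are ranked with their signs, the more negative being the lower, and not ranked at 1.0 kcal/mol or less apart; the structures of reactants and products were optimised once, at B3LYP-D3(BJ)/def2-SVP, and their harmonic frequencies come from that level too; free energy is meant at 298.15 K, with each molecule as an ideal gas at 1 atm; one molecule ends as two in both reactions: translation and rotation are gained at the cost of vibration, a gain of entropy that the free energy counts and the electronic energy does not.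

The (methoxycarbonyl)methyl member's reaction energy in electronic energy amounts to -29.9 kcal/mol, the methoxymethyl member's to -25.7 kcal/mol; the difference comes to 4.2 kcal/mol, and the lower value belongs to the (methoxycarbonyl)methyl member.

In free energy the reaction energy of the (methoxycarbonyl)methyl member is -42.9 kcal/mol and that of the methoxymethyl member -39.9 kcal/mol: the (methoxycarbonyl)methyl member is lower in reaction energy by 3.0 kcal/mol.

The difference, the methoxymethyl member's reaction energy less the (methoxycarbonyl)methyl member's, is itself a reaction energy: that of a formal exchange, the methoxymethyl member's reaction run forwards and the (methoxycarbonyl)methyl member's run backwards.

The shifts from electronic energy to free energy are -13.0 kcal/mol (the (methoxycarbonyl)methyl member) and -14.2 kcal/mol (the methoxymethyl member); with its sign, the difference is +4.2 kcal/mol before and +3.0 kcal/mol after the change, 1.2 kcal/mol apart.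

The count for this class covers 45 pairs built from 38 reactions: the median shift of a reaction energy is 13.4 kcal/mol in size, the median change of a difference 0.4 kcal/mol; eight in ten differences change by 0.9 kcal/mol or less; for the 33 pairs that can be ranked in electronic energy, the ranking in free energy is the same in 31, reversed in none and too close to call in 2; the pairs counted for the class include this pair.

If a pair is a new one of this class, the difference in electronic energy is kept as the estimate in free energy, with 0.9 kcal/mol either way covering eight cases out of ten; of the 33 ranked pairs the ranking survives in 31; for a single reaction energy the median shift is 13.4 kcal/mol: at least twice a difference's 0.4 kcal/mol; whether the harmonic treatment is right in itself, these counts do not say.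

The rule, applied to this pair, misses by 1.2 kcal/mol, outside the 0.9 kcal/mol allowed; the (methoxycarbonyl)methyl member stays the lower member, in electronic energy and in free energy.

How often such an estimate holds was counted on some computed cases of the class; for further cases it may hold less often.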